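A: Read `C[N:4]1[CH2:9][CH:3]=[C:5](C(=O)C(F)(F)F)[CH2:6]1>>C[n:4]1[cH:9][cH:3][c:5](C(=O)C(F)(F)F)[cH:6]1.[H][H]` from the left. H9 stands on C9, H6 stands on C6, and both carbons are bonded to N4, which bears the methyl group. C6 is bonded to C5, which bears the trifluoroacetyl group, while C9 is bonded to C3, which bears a hydrogen.

B: And what changes between the two sides?

A: H9-H6 forms, H9-C9 breaks and C6-H6 breaks. C9-C3 gains double-bond character, C5-C6 gains double-bond character, and C3-C5 drops to a single bond.

A: As drawn, from left to right, this step is a loss of dihydrogen from a five-membered ring (a 1,4-elimination across the ring).

B: The saddle point is one structure. Which number belongs to it, and how far does that number move with the kind of energy and with the level?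

A: Let us fix the footing for a start: energies are given in electronic energy at ωB97M-V/def2-TZVP//B3LYP-D3(BJ)/def2-SVP in the gas phase, unless something else is named, and a barrier is counted from the reactant at its lowest located minimum.

B: So how high is the step on that footing?

A: The calculation finds a barrier in electronic energy above the reactant at its lowest located minimum at ωB97M-V/def2-TZVP//B3LYP-D3(BJ)/def2-SVP in the gas phase that comes to 47.0 kcal/mol.

B: Add the zero-point energy.

A: The step then has a barrier in electronic energy with zero-point energy above the reactant at its lowest located minimum at ωB97M-V/def2-TZVP//B3LYP-D3(BJ)/def2-SVP in the gas phase that comes to 42.4 kcal/mol. Going from electronic energy to electronic energy with zero-point energy at B3LYP-D3(BJ)/def2-SVP in the gas phase lowers the barrier, counted from the reactant at its lowest located minimum, by 4.5 kcal/mol.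

B: And the enthalpy?

A: Here the computed value is a barrier in enthalpy above the reactant at its lowest located minimum at ωB97M-V/def2-TZVP//B3LYP-D3(BJ)/def2-SVP in the gas phase that comes to 42.0 kcal/mol. Going from electronic energy to enthalpy at B3LYP-D3(BJ)/def2-SVP in the gas phase lowers the barrier, counted from the reactant at its lowest located minimum, by 5.0 kcal/mol.

B: Now the free energy, with the plain harmonic treatment.

A: For this step we have a barrier in free energy (harmonic, 1 atm) above the reactant at its lowest located minimum at ωB97M-V/def2-TZVP//B3LYP-D3(BJ)/def2-SVP in the gas phase that comes to 42.9 kcal/mol. Going from electronic energy to free energy (harmonic, 1 atm) at B3LYP-D3(BJ)/def2-SVP in the gas phase lowers the barrier, counted from the reactant at its lowest located minimum, by 4.1 kcal/mol.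

B: What happens when the low modes get their own treatment?

A: The calculation then arrives at a barrier in free energy (low modes after Grimme, 1 atm) above the reactant at its lowest located minimum at ωB97M-V/def2-TZVP//B3LYP-D3(BJ)/def2-SVP in the gas phase that comes to 42.8 kcal/mol.

B: And what is the standard state doing in all this?

A: For a dissolved species, the standard state is the reference concentration at which its free energy is quoted.

B: Change it, then, for both treatments of the modes.

A: The harmonic route gives a barrier in free energy (harmonic, 1 M) above the reactant at its lowest located minimum at ωB97M-V/def2-TZVP//B3LYP-D3(BJ)/def2-SVP in the gas phase that comes to 42.9 kcal/mol. With the low modes treated apart, the step comes out with a barrier in free energy (low modes after Grimme, 1 M) above the reactant at its lowest located minimum at ωB97M-V/def2-TZVP//B3LYP-D3(BJ)/def2-SVP in the gas phase that comes to 42.8 kcal/mol.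

B: Keep the geometries and change the level. What does each one give?

A: The barrier in electronic energy above the reactant at its lowest located minimum in the gas phase, always with the saddle point and the minima on both sides as optimised at B3LYP-D3(BJ)/def2-SVP, comes to 44.5 kcal/mol at B3LYP-D3(BJ)/def2-SVP, 43.5 kcal/mol at PBE0-D3(BJ)/def2-SVP, 48.2 kcal/mol at ωB97X-D/def2-TZVP and 47.0 kcal/mol at ωB97M-V/def2-TZVP.

B: And how does each stand against the level of the geometries themselves?

A: Set against B3LYP-D3(BJ)/def2-SVP, ωB97X-D/def2-TZVP//B3LYP-D3(BJ)/def2-SVP raises the barrier, counted from the reactant at its lowest located minimum, by 3.7 kcal/mol, both in electronic energy in the gas phase. Set against B3LYP-D3(BJ)/def2-SVP, PBE0-D3(BJ)/def2-SVP//B3LYP-D3(BJ)/def2-SVP moves the barrier, counted from the reactant at its lowest located minimum, by 0.9 kcal/mol, which counts as about the same, both in electronic energy in the gas phase.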